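Can you walk me through how this azomethine ylide closes its ring?

Gladly. Start at the reactant end of the path, with the open chain `C[C:7](=[CH2:2])[CH-:3][N+:9](c1ccccc1Cl)=[CH2:6]`. Read it atom by atom. C2 is a terminal methylene, double-bonded to C7. C7 carries a methyl group and is joined by a single bond to C3. C3 holds the formal negative charge and is bonded to N9. N9 holds the formal positive charge, carries the chlorophenyl ring and is double-bonded to the methylene C6. So the chain runs C2, C7, C3, N9, C6, and a bond between its two ends closes a ring.

Now the other side of the arrow. The drawn product is `C[C:7]1=[CH:3][N:9](c2ccccc2Cl)[CH2:6][CH2:2]1`, with a five-membered ring and no formal charges. C7 keeps its methyl group, and N9 keeps its chlorophenyl ring.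

The step drawn here, read from left to right, is a 1,5-electrocyclisation of a C-vinyl azomethine ylide.

Compare the two drawings bond by bond. C6-C2 forms. C3-C7 rises to a double bond. N9-C6 drops to a single bond. C7-C2 drops to a single bond. No bond is drawn as breaking outright.

Two conventions will help us as we walk along the path. The bond orders are of Wiberg's kind, in the IAO basis. Energies are given in electronic energy at B3LYP-D3(BJ)/def2-SVP in the gas phase, unless something else is named, and a barrier is counted from the minimum at the reactant end of the path.

Keep your eye on C6 and C2, the atoms of the new bond. In the computed path, at 24% of the stretch of the path in which the bonds change the electronic energy at B3LYP-D3(BJ)/def2-SVP in the gas phase is 7.4 kcal/mol above the minimum at the reactant end of the path, with C6-C2 at 2.73 Å (bond order 0.27).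

Where does the transition state lie? The transition state is reached at 41% of the stretch of the path in which the bonds change.

How high is that point? The calculation gives an 8.8 kcal/mol barrier at B3LYP-D3(BJ)/def2-SVP in the gas phase, in electronic energy, above the minimum at the reactant end of the path. Beside it stands an 8.8 kcal/mol barrier at ωB97M-V/def2-TZVP//B3LYP-D3(BJ)/def2-SVP in the gas phase, in electronic energy, above the minimum at the reactant end of the path.

Is this transition state early or late? Early or late is judged here by the bond order: the forming bond has come 30% of its way at the transition state (early under 40%, late over 60%), which makes it early; the place on the way, in per cent of the stretch, is a second measure.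

And where does C6-C2 reach the midpoint of its change? C6-C2 has made half of its change by 55% of the stretch of the path in which the bonds change.

The path has a single stage.

Now look once more at C6 and C2 in the computed path: at 73% of the stretch of the path in which the bonds change the electronic energy at B3LYP-D3(BJ)/def2-SVP in the gas phase is 4.0 kcal/mol below the minimum at the reactant end of the path, with C6-C2 at 2.10 Å (bond order 0.80).

The path goes on beyond the point at 73% of that stretch: the energy there is still 40.1 kcal/mol above the minimum at the product end of the path. The whole step carries a -44.1 kcal/mol reaction energy at B3LYP-D3(BJ)/def2-SVP in the gas phase, in electronic energy, between the minima at the two ends of the path.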